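`CC(C)(C1CCC1)[S@H+:8][SiH2-:6]`

The bonds to make and break here run between the named atoms Si6, H8 and S8: `CC(C)(C1CCC1)[S@H+:8][SiH2-:6]>>CC(C)(C1CCC1)[S:8][SiH3:6]`. The step drawn here, read from left to right, is a shift of a hydrogen from sulfur to silicon in the Lewis adduct of a silylene with a single thiol molecule, the second half of the insertion into the S-H bond, computed in the gas phase. Which bond does what? Si6-H8 forms and S8-H8 breaks, and H8 is the atom that passes from one partner to the other. Now look at the reactant, `CC(C)(C1CCC1)[S@H+:8][SiH2-:6]`. What does S8 carry there? You see a formal positive charge and three bonds: to H8, to Si6 and to a carbon that holds two methyl groups and a four-membered carbon ring. Si6 bears the formal negative charge and two hydrogens besides its bond to S8. And the product, `CC(C)(C1CCC1)[S:8][SiH3:6]`? Its atoms carry no formal charge. S8 has two bonds, to that same carbon and to Si6, and Si6 has three hydrogens, the former H8 among them. The level is B3LYP-D3(BJ)/def2-SVP throughout, and the kind of energy is electronic; nothing was optimised in a solvent model: the gas-phase geometries are kept, and the energy in such a model is computed on them as they are; as its zero a barrier has the reactant at its lowest located minimum. In the gas phase this step's barrier is 18.1 kcal/mol; in a conductor-like polarizable continuum model of toluene it is 20.3 kcal/mol, a shift of +2.2 kcal/mol with the change of medium. Among the steps counted for the class, 141 in all, the barrier shifts by a median of +2.0 kcal/mol, in eight of ten steps by +1.5 kcal/mol to +2.4 kcal/mol; this step belongs to those counted and lies within that span. When a further step of the class is taken up, the barrier in the gas phase plus 2.0 kcal/mol serves as the estimate of the one in the conductor-like model of toluene, in most cases within 0.5 kcal/mol, the span's greatest distance from the median; the margin speaks of the shift alone and leaves open whether the continuum model is right. This step's barrier by the rule is 18.1 kcal/mol plus 2.0 kcal/mol, which is 20.1 kcal/mol; computed in the conductor-like model of toluene, the barrier is 20.3 kcal/mol, so that 0.2 kcal/mol lies between the two, inside the margin; without the 2.0 kcal/mol of the rule the gap is 2.2 kcal/mol.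

How often such an estimate holds was counted on some computed cases of the class; for further cases it may hold less often.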